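I start with what is drawn. One partner is `O=CO`, with labels `O[CH:2]=[O:6]`. C2 carries a hydrogen, a hydroxyl group and the doubly bonded oxygen O6. The other partner is `NN=O`, with labels `N[N:8]=[O:4]`. N8 carries an amino group and the doubly bonded oxygen O4. The product is `N[N:8]1[O:4][CH:2](O)[O:6]1`. I count its ring: N8, O4, C2, O6, four atoms. So two double bonds lie side by side and two new links are made. N8-O6 forms. O4-C2 forms. N8-O4 drops to a single bond. C2-O6 drops to a single bond. The hydroxyl group stays on C2 and the amino group stays on N8.

Now the expectations, before any number. The forecaster reasoned that N8 is the electrophilic end of its double bond and that the lone pairs on O6 make it the nucleophilic end of the carbonyl group. The forecaster thought that the hydroxyl group on C2 makes that carbon a weaker target for O4. It therefore expected N8-O6 to change before O4-C2. The forecaster pictured the ring closure following in the same motion, so it expected one stage with no intermediate. The forecaster judged that the four-membered ring should lie above the partners in energy, so the transition state should be late. For two unactivated partners pairing their double bonds this way, the barrier was expected to be high.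

I need conventions before I walk the path. On energies: unless something else is named, an energy here is an electronic energy at B3LYP-D3(BJ)/def2-SVP in the gas phase, and a barrier is counted from the complex of the two partners. On the bonds: the bond orders are of Wiberg's kind, in the IAO basis and the charges are IAO charges.

I commit to the reactant end. What I look at there is the distance across each of the two gaps. The calculation shows that 3% into the stretch of the path in which the bonds change, the electronic energy at B3LYP-D3(BJ)/def2-SVP in the gas phase stands at 26.6 kcal/mol above the complex of the two partners; N8-O6 is 2.28 Å long (bond order 0.03), O4-C2 is 2.07 Å long (0.10).

Next question: where is the top? The calculation says that the transition state comes at 57% of the stretch of the path in which the bonds change. On its position: the blind forecast that the transition state would be late holds: judged by how far the bond changes have come, the transition state is late.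

How high is it? The climb comes out as a 62.2 kcal/mol barrier in electronic energy above the complex of the two partners at B3LYP-D3(BJ)/def2-SVP in the gas phase. Beside it stands a 60.2 kcal/mol barrier in electronic energy above the complex of the two partners at ωB97M-V/def2-TZVP//B3LYP-D3(BJ)/def2-SVP in the gas phase. On the height: the blind forecast of 42.0 kcal/mol for the barrier in electronic energy above the complex of the two partners at B3LYP-D3(BJ)/def2-SVP in the gas phase came out 20.2 kcal/mol too low.

Now I go past the top, toward the ring. I look at the same two gaps again. The calculation shows that 74% into the stretch of the path in which the bonds change, the electronic energy at B3LYP-D3(BJ)/def2-SVP in the gas phase stands at 60.9 kcal/mol above the complex of the two partners; N8-O6 is 1.79 Å long (bond order 0.60), O4-C2 is 1.47 Å long (0.81).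

Do the two new bonds take turns? I place the midpoint of each. By the calculation, N8-O6 reaches half of its change at 57% of the stretch of the path in which the bonds change. Likewise, O4-C2 reaches half of its change at 44% of that stretch. On the sequence: the blind forecast that N8-O6 would change before O4-C2 along the path has the numbers leaning against it: they put O4-C2 ahead, though not by enough on every measure for a firm call.

One question is left: how many stages does the path have? On that: the forecast that the path would run in one stage holds: along the path the bonds change in one stage.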